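The forecaster thought first of a fragmentation that runs through a cyclic hydrogen shift. The starting amine is `CCNCC(C)O`, and the whole change, with labels on the reacting atoms, is `C[CH2:9][NH:3][CH2:2][CH:7](C)O>>C/[CH:9]=[NH+:3]\[CH2-:2].C[CH2:7]O`. As drawn, C7-C2 breaks, C9-H9 breaks and C7-H9 forms, so that H9 leaves the carbon next to nitrogen and ends on the carbon that bears the hydroxyl group. One fragment is `C[CH2:7]O`. The other is `[CH2-:2]/[NH+:3]=[CH:9]\C`, drawn with a formal positive charge on N3 and a formal negative charge on C2. The reacting atoms H9, C9, N3, C2 and C7 close a ring of five atoms at the transition state.

The forecaster reasoned that a ring of this size would be tighter than the ring usual for shifts of this kind. It reasoned further that a product with separated charges would find poor stabilisation without a surrounding medium. The substituents were expected to help only weakly. The forecaster judged the hydrogen on C9 to be weakly acidic as well, and it concluded that the barrier should be very high. Such a costly product should, in the forecaster's view, place the transition state late. The forecaster argued that the heavy-atom bond would have to be almost severed before the carbanion-like end could form, so the C7-C2 distance was expected to be well stretched. The C9-H9 distance should be clearly lengthened too, with H9 expected to lie closer to its new carbon than to its old one.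

The geometry comes before the energies. In the optimised starting structure the carbon-carbon bond appears as C7-C2 measuring 1.54 Å at the reactant end of the path, and the saddle point has C7-C2 measuring 2.67 Å at the transition state. On this distance, the forecast of 2.15 Å for C7-C2 is 0.52 Å shorter than the calculated value. The bond that gives up the hydrogen begins as C9-H9 measuring 1.11 Å at the reactant end of the path, and the calculation locates C9-H9 measuring 1.27 Å at the transition state. The forecast of 1.40 Å for C9-H9 is 0.13 Å longer than the calculated value and counts as a hit. The new bond to hydrogen is found as C7-H9 measuring 1.59 Å, against C7-H9 measuring 1.10 Å at the product end of the path. The forecast that H9 would lie closer to its new carbon does not hold: at the transition state it is still nearer to C9.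

How far each bond has come is a matter of bond orders, and a convention is needed: bond orders are Wiberg bond orders in the IAO basis and charges are IAO charges, at B3LYP-D3(BJ)/def2-SVP. For the carbon-carbon bond, C7-C2 has made 65% of its change in bond order at the transition state. For the two bonds to H9, C9-H9 has made 35% of its change in bond order, and C7-H9 has made 35% of its change in bond order. In the comparison of the two breaking bonds, the bond order of C9-H9 at the transition state, 0.61, is larger than that of C7-C2, 0.34. The two bonds to nitrogen show a C2-N3 bond order of 1.40 at the transition state and a C9-N3 bond order of 1.09. Over the set, on average the three forming and breaking bonds stand at 45% of their change in bond order, and the analysis assigns a synchronicity of 0.78 at the transition state. As to the course of the reaction, the path runs in one stage. Where the saddle point lies along that course is the next question: the blind forecast that the transition state would be late does not hold: the saddle point is central.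

The energies remain, and they need their own convention: the level is ωB97M-V/def2-TZVP//B3LYP-D3(BJ)/def2-SVP in the gas phase and the energies are given in electronic energy, unless something else is named; a barrier is counted from the minimum at the reactant end of the path. The computed cost of reaching the two fragments is a 48.2 kcal/mol reaction energy in electronic energy between the minima at the two ends of the path at ωB97M-V/def2-TZVP//B3LYP-D3(BJ)/def2-SVP in the gas phase. The geometry level itself yields an 80.3 kcal/mol barrier in electronic energy above the minimum at the reactant end of the path at B3LYP-D3(BJ)/def2-SVP in the gas phase. A second functional on the same structures returns an 88.4 kcal/mol barrier in electronic energy above the minimum at the reactant end of the path at M06-2X/def2-TZVP//B3LYP-D3(BJ)/def2-SVP in the gas phase. The reference treatment arrives at an 88.9 kcal/mol barrier in electronic energy above the minimum at the reactant end of the path at ωB97M-V/def2-TZVP//B3LYP-D3(BJ)/def2-SVP in the gas phase. Against that value, the blind forecast of 72.0 kcal/mol for the barrier in electronic energy above the minimum at the reactant end of the path at ωB97M-V/def2-TZVP//B3LYP-D3(BJ)/def2-SVP in the gas phase lies 16.9 kcal/mol under the calculated value.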